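I start with the bonds in `Brc1ccc([C:2]2=[CH:4][CH2:9]O[CH2:1]2)cc1>>Brc1ccc(-[c:2]2[cH:4][cH:9]o[cH:1]2)cc1.[H][H]`. H9-H1 has to form. H9-C9 and C1-H1 have to break. That makes one bond made and two bonds lost, and each lost bond ties a hydrogen to a ring carbon.

Now the ring itself. The ring of the reactant has five members. C2 carries the bromophenyl group and the double bond to C4. C9 is bonded to C4 and to the oxygen. C1 is bonded to C2 and to the oxygen. So the oxygen stands between the two carbons that give up a hydrogen. H9 is on C9 and H1 is on C1. Each of these two carbons carries a second hydrogen, and that one stays. C4 keeps its hydrogen as well. No bond of the bromophenyl group is on my list of changes.

The step drawn here, read from left to right, is a loss of dihydrogen from a five-membered ring (a 1,4-elimination across the ring).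

H9 and H1 begin on different carbons and leave as one molecule. The ring changes too. Charges are IAO charges and bond orders are Wiberg bond orders in the IAO basis. In the ring, C9-C4 and C2-C1 each gain double-bond character, and C4-C2 drops to a single bond. C4-C2 is the drawn double bond of the reactant.

That gives me three questions. Where on the path does the transition state lie? Do H9-C9 and C1-H1 change together, or one after the other? And how high is the barrier? I leave all three open and walk the path from the reactant end.

I fix my terms for energies: the level is B3LYP-D3(BJ)/def2-SVP in the gas phase and the energies are given in electronic energy, unless something else is named; a barrier is counted from the minimum at the reactant end of the path.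

My eyes go to H9, H1 and the two carbons that hold them. 1% into the stretch of the path in which the bonds change, the electronic energy at B3LYP-D3(BJ)/def2-SVP in the gas phase stands at 22.2 kcal/mol above the minimum at the reactant end of the path; H9-H1 is 1.67 Å long (bond order 0.04), H9-C9 is 1.17 Å long (0.87), C1-H1 is 1.16 Å long (0.87).

Next I look for the top of the path. The transition state lies at 38% of the stretch of the path in which the bonds change. Judged by how far the bond changes have come, the transition state is central.

Now the height. In the calculation, the top of the path carries a barrier of 51.4 kcal/mol in electronic energy above the minimum at the reactant end of the path at B3LYP-D3(BJ)/def2-SVP in the gas phase. The same top carries a barrier of 54.1 kcal/mol in electronic energy above the minimum at the reactant end of the path at ωB97M-V/def2-TZVP//B3LYP-D3(BJ)/def2-SVP in the gas phase.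

Now the two carbon-hydrogen bonds, H9-C9 on one side of the oxygen and C1-H1 on the other. I want to know how they move against each other. Along the path H9-C9 and C1-H1 change together. Where does each of them reach its midpoint? H9-C9 is half changed at 37% of the stretch of the path in which the bonds change, and C1-H1 is half changed at 38% of that stretch. And at the transition state? H9-C9 and C1-H1 are about equally far along at the transition state.

Then I turn to the new bond, H9-H1, and to the two bonds that are going. How do these three look once the top of the path lies behind me? I pick a point past the top and read all three again. 98% into the stretch of the path in which the bonds change, the electronic energy at B3LYP-D3(BJ)/def2-SVP in the gas phase stands at 24.3 kcal/mol above the minimum at the reactant end of the path; H9-H1 is 0.77 Å long (bond order 0.93), H9-C9 is 2.13 Å long (0.04), C1-H1 is 2.10 Å long (0.05). At 98% of that stretch the path is not yet at its end: the energy there lies 11.6 kcal/mol above the minimum at the product end of the path. The whole step carries a 12.7 kcal/mol reaction energy in electronic energy between the minima at the two ends of the path at B3LYP-D3(BJ)/def2-SVP in the gas phase.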